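`F/[CH:3]=[CH:5]/[CH:6]=[CH2:9].FC(F)[CH:1]=[O:4]`

What does the group on C1 of the aldehyde do to the barrier and to the transition state of this exo cycloaddition when 2-chlorophenyl gives way to difluoromethyl? The difluoromethyl member is drawn as `F/[CH:3]=[CH:5]/[CH:6]=[CH2:9].FC(F)[CH:1]=[O:4]>>FC(F)[C@H:1]1[CH2:9][CH:6]=[CH:5][C@H:3](F)[O:4]1`. Fluorine sits on the diene end C3, the other diene end C9 is an unsubstituted methylene, and the varied group stands directly on C1, an atom that gains a bond. The other member has the aldehyde `[O:4]=[CH:1]c1ccccc1Cl`, with the 2-chlorophenyl group on C1, and the same diene. In both, C9-C1 and C3-O4 form and close a six-membered ring. C1-O4 drops to a single bond. Along the diene chain, C9-C6 and C5-C3 each drop to a single bond, and C6-C5 rises to a double bond.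

The forecaster reasoned that whatever made C1 more electrophilic should lower the barrier. It argued that two fluorines next to C1 would pull electron density strongly and ease the forming C9-C1 bond. It reasoned that the aryl ring would stabilise the aldehyde by conjugation and that part of this would be lost at the transition state. The forecaster judged the pull of the ortho chlorine to be weaker than that of the two fluorines. The forecaster concluded that the difluoromethyl member would have the lower barrier and committed to a figure for the gap.

What follows is electronic energy at ωB97M-V/def2-TZVP on geometries from B3LYP-D3(BJ)/def2-SVP in the gas phase, with each barrier counted from the separated molecules, wherever nothing else is named. The blind forecast that the difluoromethyl member would have the lower barrier holds: the barrier in electronic energy above the separated molecules at ωB97M-V/def2-TZVP//B3LYP-D3(BJ)/def2-SVP in the gas phase for the difluoromethyl member, 16.5 kcal/mol, is lower than that for the 2-chlorophenyl member, 21.8 kcal/mol. From one member to the other, the barrier in electronic energy above the separated molecules at ωB97M-V/def2-TZVP//B3LYP-D3(BJ)/def2-SVP in the gas phase of the difluoromethyl member lies 5.3 kcal/mol below that of the 2-chlorophenyl member. For the size of that gap, the blind forecast of 4.0 kcal/mol for the gap by which the difluoromethyl member would lie below the other, both barriers taken in electronic energy above the separated molecules at ωB97M-V/def2-TZVP//B3LYP-D3(BJ)/def2-SVP in the gas phase, came out 1.3 kcal/mol too small, which counts as a hit.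

The next question concerns the two transition states, and bond orders are Wiberg bond orders in the IAO basis and charges are IAO charges, at B3LYP-D3(BJ)/def2-SVP. Taking the two forming bonds and the four atoms that receive them, the two members are about the same in the mean share of their change in bond order that the two forming bonds have made, the charge on C9, the charge on C3, the charge on C1 and the charge on O4, all at the transition state. As for their place on the path, the transition state is early in both members. Inside the difluoromethyl member, C9-C1 is further along than C3-O4 at the transition state of the difluoromethyl member. On how evenly the two bonds change, the synchronicity at the transition state of the difluoromethyl member, 0.77, is smaller than that at the transition state of the 2-chlorophenyl member, 0.91.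

Where the step ends, the reaction energy in electronic energy between the separate, relaxed molecules of the two sides at ωB97M-V/def2-TZVP//B3LYP-D3(BJ)/def2-SVP in the gas phase for the 2-chlorophenyl member, -35.4 kcal/mol, is higher than that for the difluoromethyl member, -42.8 kcal/mol. The geometries' own level provides the final pair of barriers: the barrier in electronic energy above the separated molecules at B3LYP-D3(BJ)/def2-SVP in the gas phase for the difluoromethyl member, 9.9 kcal/mol, is lower than that for the 2-chlorophenyl member, 16.6 kcal/mol.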